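How high is the barrier of this step, when one saddle point seems to carry so many different numbers?

Let us start with the drawing: `Br[C:8]([CH:4]=[CH2:6])=[CH2:2].CCOC[CH:3]=[O:1]>>CCOC[C@H:3]1[CH2:2][C:8](Br)=[CH:4][CH2:6][O:1]1`. The bromine sits on C8, an inner carbon of the diene, right next to the terminal methylene carbon C2. The other inner carbon, C4, bears a hydrogen and stands next to the second terminal carbon, C6. On the aldehyde, C3 carries the ethoxymethyl group and is double-bonded to O1.

Two new bonds form, C2-C3 and C6-O1. C8-C4 rises to a double bond, while C2-C8, C4-C6 and C3-O1 each drop to a single bond. The product is a six-membered ring that contains O1.

The step drawn here, read from left to right, is a hetero-Diels-Alder reaction of a diene with a heterodienophile.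

Before any calculation, what might one say? The forecaster reasoned that the pi bond of the carbonyl group was strong and the new carbon-oxygen single bond comparatively weak. It concluded that the barrier should lie above that of an all-carbon case. The forecaster expected a clearly favourable reaction, since pi bonds would be traded for sigma bonds. It reasoned that giving up the carbonyl pi bond should cost much of the usual gain.

Now for the numbers, and first the convention: here the level is ωB97M-V/def2-TZVP//B3LYP-D3(BJ)/def2-SVP in the gas phase, energies are told in electronic energy and a barrier is measured from the separated molecules, save where something else is named. On that footing, the saddle point stands at a barrier that comes to 23.9 kcal/mol above the separated molecules, in electronic energy at ωB97M-V/def2-TZVP//B3LYP-D3(BJ)/def2-SVP in the gas phase. The blind forecast of 28.0 kcal/mol for the barrier in electronic energy above the separated molecules at ωB97M-V/def2-TZVP//B3LYP-D3(BJ)/def2-SVP in the gas phase came out 4.1 kcal/mol too high.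

Let us walk through the kinds of energy, one at a time. Zero-point energy brings us to a barrier that comes to 26.1 kcal/mol above the separated molecules, in electronic energy with zero-point energy at ωB97M-V/def2-TZVP//B3LYP-D3(BJ)/def2-SVP in the gas phase.

The enthalpy of activation is the difference in enthalpy between the saddle point and the starting molecules, with vibrational and thermal energy included.

That quantity appears as a barrier that comes to 25.2 kcal/mol above the separated molecules, in enthalpy at ωB97M-V/def2-TZVP//B3LYP-D3(BJ)/def2-SVP in the gas phase. Free energy then gives a barrier that comes to 39.3 kcal/mol above the separated molecules, in free energy (harmonic, 1 atm) at ωB97M-V/def2-TZVP//B3LYP-D3(BJ)/def2-SVP in the gas phase. Treating the low modes after Grimme gives a barrier that comes to 40.1 kcal/mol above the separated molecules, in free energy (low modes after Grimme, 1 atm) at ωB97M-V/def2-TZVP//B3LYP-D3(BJ)/def2-SVP in the gas phase.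

The standard state is the remaining choice. Changing it leaves us with a barrier that comes to 37.4 kcal/mol above the separated molecules, in free energy (harmonic, 1 M) at ωB97M-V/def2-TZVP//B3LYP-D3(BJ)/def2-SVP in the gas phase. With the low modes after Grimme, the same standard state gives a barrier that comes to 38.2 kcal/mol above the separated molecules, in free energy (low modes after Grimme, 1 M) at ωB97M-V/def2-TZVP//B3LYP-D3(BJ)/def2-SVP in the gas phase.

So where does the count start? Counted from the complex of the two partners the barrier in electronic energy at B3LYP-D3(BJ)/def2-SVP in the gas phase is 4.5 kcal/mol higher than counted from the separated molecules. Keep basis-set superposition in mind: with a double-zeta basis, partners that sit close use each other's basis functions, so the complex and the saddle point both come out a few kcal/mol too low relative to the separated molecules.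

Next comes a barrier that comes to 26.4 kcal/mol above the complex of the two partners, in electronic energy at ωB97M-V/def2-TZVP//B3LYP-D3(BJ)/def2-SVP in the gas phase. The same zero yields a barrier that comes to 30.4 kcal/mol above the complex of the two partners, in free energy (harmonic, 1 M) at ωB97M-V/def2-TZVP//B3LYP-D3(BJ)/def2-SVP in the gas phase.

Finally, where does the step lead?

The path ends with a reaction energy that comes to -28.0 kcal/mol between the minima at the two ends of the path, in electronic energy at ωB97M-V/def2-TZVP//B3LYP-D3(BJ)/def2-SVP in the gas phase. The geometry level gives a reaction energy that comes to -26.3 kcal/mol between the minima at the two ends of the path, in electronic energy at B3LYP-D3(BJ)/def2-SVP in the gas phase. The separated sides show a reaction energy that comes to -29.9 kcal/mol between the separate, relaxed molecules of the two sides, in electronic energy at ωB97M-V/def2-TZVP//B3LYP-D3(BJ)/def2-SVP in the gas phase. The blind forecast of -21.0 kcal/mol for the reaction energy in electronic energy between the separate, relaxed molecules of the two sides at ωB97M-V/def2-TZVP//B3LYP-D3(BJ)/def2-SVP in the gas phase came out 8.9 kcal/mol too high. The transition state computed for this step is the exo one; the endo one lies lower in energy.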